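The forecaster could see the drawn structures, the list of bonds that change, and the method; it saw no computed length, bond order or energy. The reactants are `CC(=O)[C:4](N)=[O:6]` and `C[CH2:7][OH:9]`, and the products are `C[CH:7]=[O:9]` and `CC(=O)[CH:4](N)[OH:6]`. In the reactants H7 is bonded to C7 and H9 to O9, both in the alcohol. In the products the former H7 is bonded to C4 and the former H9 to O6, both in the other molecule. Two bonds form, H7-C4 and H9-O6. Two bonds break, C7-H7 and O9-H9. C7-O9 rises to a double bond, and C4-O6 drops to a single bond. C4 carries the amino group and the acetyl group on both sides of the equation. At the saddle point the reacting atoms form a ring of six atoms.

The forecaster reasoned that uncatalysed double hydrogen transfers between an alcohol and a carbonyl group should meet high barriers when no medium is present. It reasoned that C4 belongs to an amide, so that adding hydrogen there should destroy the conjugation of the nitrogen lone pair and cost energy. The forecaster thought that the neighbouring ketone group would make C4 a readier acceptor and offset that cost in part. It expected the close contact of the two partners and the choice of functional to pull the barrier down somewhat. The forecaster weighed these effects against the costly amide reduction, and its guessed barrier came from that balance. The forecaster argued that a step costing energy should have a transition state that looks like the product side. On the geometry, the forecaster pictured H7 as beyond the middle between its two carbon atoms, so that C7-H7 should be stretched beyond a normal bond and H7-C4 should be the shorter of the two. It assumed that H9 would shift between the two oxygen atoms against weak resistance, so that the transfer of H7 should carry the energy cost.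

Bond orders (Wiberg, IAO basis) and IAO charges are ours, at B3LYP-D3(BJ)/def2-SVP on the geometries of the RGD1 data set. The saddle point and the energies are that set's own: electronic energies at B3LYP-D3/TZVP in the gas phase, each side as the set optimised it, each molecule on its own. The set assigned the saddle point to this reaction with a trained classifier, and it reports no path followed from it at a DFT level.

The geometry of the six-membered ring comes before the energies. The optimised saddle point has H7-C4 at 1.37 Å at the transition state. On this forming bond: the forecast of 1.25 Å for H7-C4 was 0.12 Å too short, which counts as a hit. The same hydrogen is tied to its old carbon atom, with C7-H7 at 1.36 Å. The forecast of 1.45 Å for C7-H7 was 0.09 Å too long, which counts as a hit. The second hydrogen sits between the two oxygen atoms, with H9-O6 at 1.10 Å and O9-H9 at 1.34 Å. The bond orders place the two carbon-oxygen bonds between single and double, giving C7-O9 with a bond order of 1.36 and C4-O6 with a bond order of 1.18.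

The height of the saddle point comes out as a 36.1 kcal/mol barrier above the separate reactants. For that quantity, the blind forecast of 38.0 kcal/mol for the barrier was 1.9 kcal/mol too high, which counts as a hit. The two sides of the equation differ by a reaction energy that comes to 15.3 kcal/mol. The way back then has a 20.8 kcal/mol reverse barrier above the separate products.

What remains is how far each bond has come at the saddle point. For the hydrogen between the carbon atoms, H7-C4 has made 48% of its change in bond order at the transition state, and C7-H7 has made 52% of its change in bond order. For the hydrogen between the oxygen atoms, H9-O6 has made 65% of its change in bond order, and O9-H9 has made 64% of its change in bond order. The four forming and breaking bonds have made 57% of their change in bond order on average. As to the position of the saddle point between the two sides, the blind forecast that the transition state would be late does not hold: this is a central transition state.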